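In the reactant `[H]/N=[CH:5]/[N:1](C)/[C:3](N)=[N:6]/[H]` the nitrogen N1 carries three groups: a methyl group, the carbon C5 and the carbon C3. C5 bears one hydrogen and is doubly bonded to an outer nitrogen that plays no part in the bond changes. C3 bears an amino group and is drawn with a double bond to N6, and N6 carries a single hydrogen.

What has to happen to reach the product `[H]/N=[CH:5]/[NH:6]/[C:3](N)=[N:1]/C`? C5 leaves N1 and ends up on N6. The bond C5-N6 forms and the bond N1-C5 breaks. In the drawn structures N1-C3 rises to a double bond and C3-N6 drops to a single bond. The methyl group stays on N1 and the hydrogen stays on N6. The reacting atoms N1, C3, N6 and C5 form a ring of four atoms at the transition state.

What would one expect from the structures alone? The forecaster pictured the lone pair on N6 attacking C5, and it reasoned that the double bond from C5 to its outer nitrogen could take up electron density. The forecaster thought that the methyl and amino groups would make N6 a good nucleophile. It expected the new bond to change before the old one, inside a path that would run in one stage. The forecaster argued that a species with four bonds at C5 inside so small a ring would not be a minimum. The forecaster judged reactant and product to be molecules of the same kind, so the transition state should be central. For the barrier, the forecaster reasoned that the small ring and the cleavage of a sigma bond would cost energy, while it thought that the good nucleophile and the electrophilic carbon would keep that cost in check.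

Two conventions come before the numbers. Throughout, energies are given in electronic energy at B3LYP-D3(BJ)/def2-SVP in the gas phase, unless something else is named, and a barrier is counted from the minimum at the reactant end of the path. Also, by bond order is meant the Wiberg bond order in the IAO basis, by charge the IAO charge.

Where do C5 and the two nitrogens stand on the reactant side of the path? In the calculation, 25% into the stretch of the path in which the bonds change, the electronic energy at B3LYP-D3(BJ)/def2-SVP in the gas phase stands at 18.9 kcal/mol above the minimum at the reactant end of the path; C5-N6 is 2.42 Å long (bond order 0.04), N1-C5 is 1.44 Å long (0.96).

The next thing to look at is the top of the path. How high is it? The calculation finds a 52.6 kcal/mol barrier in electronic energy above the minimum at the reactant end of the path at B3LYP-D3(BJ)/def2-SVP in the gas phase. A single-point energy on the same geometry gives a 51.4 kcal/mol barrier in electronic energy above the minimum at the reactant end of the path at ωB97M-V/def2-TZVP//B3LYP-D3(BJ)/def2-SVP in the gas phase. The blind forecast of 32.0 kcal/mol for the barrier in electronic energy above the minimum at the reactant end of the path at B3LYP-D3(BJ)/def2-SVP in the gas phase lies 20.6 kcal/mol under the calculated value.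

Where along the path does this top lie? The transition state comes at 53% of the stretch of the path in which the bonds change. On its position, the blind forecast that the transition state would be central holds: judged by how far the bond changes have come, the transition state is central.

Which of the two bonds at C5 changes before the other? C5-N6 is half changed at 52% of the stretch of the path in which the bonds change, and N1-C5 is half changed at 56% of that stretch. Now the sequence: the blind forecast that C5-N6 would change before N1-C5 along the path stays open: the calculation does not settle it.

What remains of the four-atom ring on the product side? Beyond the top, 75% into the stretch of the path in which the bonds change, the electronic energy at B3LYP-D3(BJ)/def2-SVP in the gas phase stands at 28.6 kcal/mol above the minimum at the reactant end of the path; C5-N6 is 1.46 Å long (bond order 0.97), N1-C5 is 2.17 Å long (0.11).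

Does the path pass through all this in a single sweep? As to its shape, the blind forecast that the path would run in one stage does not hold: the path runs in two stages through a single transition state, with no minimum between them.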